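Take nothing on trust, not even the drawing. At the reactant end of the path stand two separate molecules, and the reaction as drawn is `CC(=O)[C:6]#[N+:5][S-:2].COC(=O)[C:7]#[C:9]C(F)(F)F>>COC(=O)[c:7]1[c:6](C(C)=O)[n:5][s:2][c:9]1C(F)(F)F`. The step drawn here, read from left to right, is a 1,3-dipolar cycloaddition of a nitrile sulfide to an alkyne.

Check the atoms one by one. In the nitrile sulfide, C6 carries the acetyl group and is triple-bonded to N5. N5 bears the positive formal charge and is joined to S2, which bears the negative one. In the alkyne, C7 and C9 are joined by a triple bond; C7 carries the methyl ester group and C9 the trifluoromethyl group.

Now the right-hand side. The drawn product holds a five-membered ring. Its members, read around from sulfur, are S2, N5, C6, C7 and C9. Every atom of the two molecules on the left stays in that product. C6-C7 and S2-C9 are the two bonds that form, so the carbon with the ester group ends up beside the carbon with the acetyl group, and the carbon with the trifluoromethyl group ends up on sulfur. C6-N5 and C7-C9, triple bonds on the left, stand inside the ring on the right.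

The drawing ends there, and the terms for everything else need fixing. Unless something else is named, an energy here is an electronic energy at B3LYP-D3(BJ)/def2-SVP in the gas phase, and a barrier is counted from the complex of the two partners. Also, by bond order is meant the Wiberg bond order in the IAO basis.

Where does the transition state lie, and what do the bond changes make of it? The transition state lies at 25% of the stretch of the path in which the bonds change, and judged by how far the bond changes have come, the transition state is early.

How high is that saddle point? The calculation gives a 9.3 kcal/mol barrier in electronic energy above the complex of the two partners at B3LYP-D3(BJ)/def2-SVP in the gas phase.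

Can a sceptic rest on one functional? Beside it stands a 10.1 kcal/mol barrier in electronic energy above the complex of the two partners at ωB97M-V/def2-TZVP//B3LYP-D3(BJ)/def2-SVP in the gas phase.

Do C6-C7 and S2-C9 change together, or one after the other? At the transition state, S2-C9 and C6-C7 are about equally far along, and along the path the bonds change in one stage.

At what share of the stretch does each of the two reach the midpoint of its change? C6-C7 reaches half of its change at 51% of the stretch of the path in which the bonds change, and S2-C9 reaches half of its change at 54% of that stretch.

How long are C6-C7 and S2-C9 in mid-stretch, and what bond orders do they carry? At 49% of the stretch of the path in which the bonds change the electronic energy at B3LYP-D3(BJ)/def2-SVP in the gas phase is 0.3 kcal/mol above the complex of the two partners, with C6-C7 at 2.02 Å (bond order 0.57), S2-C9 at 2.45 Å (0.52).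

And the same two bonds, C6-C7 and S2-C9, at the close of the stretch: what lengths and bond orders stand there? At 99% of that stretch the energy is -57.5 kcal/mol, with C6-C7 at 1.49 Å (bond order 1.16), S2-C9 at 1.85 Å (1.09). The point at 99% of that stretch is not the path's end: its energy stands 21.1 kcal/mol above the minimum at the product end of the path. The calculation gives a -78.6 kcal/mol reaction energy in electronic energy between the minima at the two ends of the path at B3LYP-D3(BJ)/def2-SVP in the gas phase. With the geometries unchanged, a better level, ωB97M-V/def2-TZVP, gives this step a reaction energy of -89.9 kcal/mol.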